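`c1cc([C@H:2]2[CH:5]=[CH:1][O:6]2)ccn1`

On the ring carbon C2 of the reactant sits a pyridine ring, bound through the carbon opposite its nitrogen, and beside that group C2 carries one hydrogen, the ring oxygen O6 and the alkene carbon C5: `c1cc([C@H:2]2[CH:5]=[CH:1][O:6]2)ccn1>>c1cc(/[CH:2]=[CH:5]/[CH:1]=[O:6])ccn1`. The step drawn here, read from left to right, is a four-electron ring opening of a 2H-oxete. The reactant holds a ring of four atoms, running C2, C5, C1, O6 and back to C2. C2 is the one saturated carbon of this ring and a stereocentre, drawn with a defined configuration. C5 and C1 are joined by the ring's double bond, and each bears one hydrogen. Of these two alkene carbons, C1 bears the oxygen and C5 bears C2 with its pyridine ring. The pyridine nitrogen carries no formal charge, no other atom in either structure carries one, and the pyridine ring is drawn unchanged on both sides of the arrow. The molecular formula is the same on both sides: the step is an isomerisation, with no atom gained or lost. O6-C2 breaks, and the ring opens. Three further bonds change their order. C5-C2 rises to a double bond, C1-C5 drops to a single bond, and O6-C1 rises to a double bond. The product is an open chain with an aldehyde at its end: C1 now bears the carbonyl oxygen O6 and its hydrogen, and C2, no longer a stereocentre, is an alkene carbon carrying the pyridine ring and one hydrogen, with E geometry at the new double bond. Geometries from B3LYP-D3(BJ)/def2-SVP; on them electronic energies in the gas phase, barriers from the reactant at its lowest located minimum. This step's barrier is 19.0 kcal/mol at B3LYP/def2-SVP and 18.9 kcal/mol at B3LYP-D3(BJ)/def2-SVP: it moves by -0.1 kcal/mol. Eight of ten of the 206 steps of its class computed alike show a move between -0.9 kcal/mol and 0.0 kcal/mol, with a median of -0.5 kcal/mol: this step lies inside that span. The class's median move, -0.5 kcal/mol, is small: what counts on a next step of this class computed alike is the allowance: the barrier at B3LYP/def2-SVP with the median added came within 0.5 kcal/mol of the barrier at B3LYP-D3(BJ)/def2-SVP in eight of ten or more of these steps. This step's own sum, 18.5 kcal/mol, misses its barrier at B3LYP-D3(BJ)/def2-SVP by 0.4 kcal/mol: within the allowance.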